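`[Cl:3][C:9][Cl:7].Fc1c(F)c(F)c([C:8]#[C:4]c2ccccc2)c(F)c1F>>Fc1c(F)c(F)c([C:8]2=[C:4](c3ccccc3)[C:9]2([Cl:3])[Cl:7])c(F)c1F`

`[Cl:3][C:9][Cl:7].Fc1ccccc1[C:8]#[C:4]c1ccccc1>>Fc1ccccc1[C:8]1=[C:4](c2ccccc2)[C:9]1([Cl:3])[Cl:7]`

The two reactions shown share their class: either one, taken from left to right as drawn, is an addition of a singlet carbene to an alkyne (a cyclopropene forms).

The pentafluorophenyl member and the 2-fluorophenyl member have the same carbene on the left-hand side: C9 carries the two chlorine atoms Cl3 and Cl7 and no further substituent. Beside the carbene stands, in each member, an alkyne with a triple bond between C8 and C4, a phenyl ring on C4 and a fluorinated aryl ring on C8. The right-hand side of each member is one molecule, a cyclopropene with a three-membered ring. The atoms of that ring are C8, C4 and C9. Its two new bonds, C9-C8 and C9-C4, are absent from the left-hand side. C8-C4 is drawn as a triple bond on the left-hand side and as a double bond on the right-hand side, and no drawn connection between atoms is gone. The one group that is changed is the aryl ring on C8. In the pentafluorophenyl member, that ring has fluorine on all five of its carbons that are free of C8; in the 2-fluorophenyl member, it has one fluorine, on a ring carbon next to the carbon bonded to C8. On both sides of each reaction, this group sits directly on C8, an atom whose bonds change, and its fluorine atoms stand further off.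

Neither the kind of energy nor the level changes: each number is an electronic reaction energy at B3LYP-D3(BJ)/def2-SVP; a reaction energy is, for both members, the difference between the separate, relaxed molecules of the two sides, left-hand side subtracted from right-hand side; the structures of reactants and products were optimised once, in the gas phase, and both media use them; a difference of 1.0 kcal/mol or less is too close to call; above that, the lower reaction energy is the more negative or less positive one. The pentafluorophenyl member's reaction energy in the gas phase amounts to -75.8 kcal/mol, the 2-fluorophenyl member's to -77.8 kcal/mol: a difference of 2.0 kcal/mol, and the 2-fluorophenyl member lies lower. Taken in a conductor-like polarizable continuum model of toluene, the reaction energy is -75.5 kcal/mol in the pentafluorophenyl member's case and -77.2 kcal/mol in the 2-fluorophenyl member's; the difference comes to 1.7 kcal/mol, and the lower value belongs to the 2-fluorophenyl member. The difference, the 2-fluorophenyl member's reaction energy less the pentafluorophenyl member's, is what a formal exchange would cost or give: the 2-fluorophenyl member's reaction forwards together with the pentafluorophenyl member's backwards. As the medium changes, the pentafluorophenyl member's reaction energy shifts by +0.3 kcal/mol, the 2-fluorophenyl member's by +0.6 kcal/mol; with its sign, the difference is -2.0 kcal/mol before and -1.7 kcal/mol after the change, 0.3 kcal/mol apart. The count for this class covers 177 pairs built from 135 reactions: one reaction energy shifts by 0.3 kcal/mol and a pair's difference by 0.2 kcal/mol (median sizes); in eight pairs out of ten the difference changes by 0.4 kcal/mol at most; ranking is possible in the gas phase for 79 pairs: in the conductor-like model of toluene the ranking comes out the same in 72, opposite in none, too close to call in 7; this pair was itself counted. Given a further pair from this class, the difference in the conductor-like model of toluene can be put equal to the one in the gas phase, a rule that is off by 0.4 kcal/mol or less eight times out of ten; the lower member stays the lower in 72 of 79 pairs that can be ranked; for a single reaction energy the median shift is 0.3 kcal/mol, above the difference's 0.2 kcal/mol yet under two times that; what is measured is the change of medium, not the error of the continuum model. Carried over unchanged, this pair's difference would be off by 0.3 kcal/mol, within the 0.4 kcal/mol allowed; the ranking is the same both times: the 2-fluorophenyl member lies lower in the gas phase and in the conductor-like model of toluene.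

How often such an estimate holds was counted on some computed cases of the class; for further cases it may hold less often.

With the geometries unchanged, a better level, ωB97M-V/def2-TZVP, gives gas-phase reaction energies of -69.9 kcal/mol for the pentafluorophenyl member and -71.8 kcal/mol for the 2-fluorophenyl member.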